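`N#CC[N+:2]([B-:1](Cl)(Cl)[CH2:9][CH:8]=[CH2:5])=[CH2:7]`

The ring of six atoms in which the bonds change runs from B1 to N2, on to C7, C5 and C8, then to C9 and back to B1, and the whole step as drawn is `N#CC[N+:2]([B-:1](Cl)(Cl)[CH2:9][CH:8]=[CH2:5])=[CH2:7]>>N#CC[N:2]([B:1](Cl)Cl)[CH2:7][CH2:5][CH:8]=[CH2:9]`. As drawn, from left to right, this step is a transfer of the allyl group from boron to the imine carbon within the adduct of an allylborane with an imine, over a ring of six, giving an aminoborane. On the left stands one molecule, `[CH2:5]=[CH:8][CH2:9][B-:1](Cl)(Cl)[N+:2](=[CH2:7])CC#N`, with a formal minus charge on B1 and a formal plus charge on N2. Two chlorine atoms sit on B1 and a cyanomethyl group sits on N2. The N2-C7 bond is drawn double, and C7 is a methylene end. The allyl group hangs on B1 through its methylene carbon C9 and ends in the double bond between C8 and the methylene end C5. On the right stands again one molecule, `[CH2:9]=[CH:8][CH2:5][CH2:7][N:2](CC#N)[B:1](Cl)Cl`, with no formal charge on any atom. The new bond is C5-C7, and it joins the methylene end of the imine to that of the allyl group. The bond that is lost is C9-B1, which leaves B1 with three bonded neighbours in place of four. N2-C7 drops to a single bond, C5-C8 drops to a single bond, and C8-C9 rises to a double bond, with C9 now the methylene end of the chain on N2.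

Both reaction energies are differences between the reactant and the product, each at its lowest located minimum, product side less reactant side; throughout this class one molecule becomes another; a single level serves throughout, B3LYP-D3(BJ)/def2-SVP in the gas phase, for geometries and harmonic frequencies too; 298.15 K, every species an ideal gas at 1 atm; the entropy term means minus the temperature times the entropy of the product side less that of the reactant side, so lost entropy shows as a plus. This step's reaction energy: -24.8 kcal/mol in electronic energy, -23.1 kcal/mol in free energy; the correction is +1.7 kcal/mol. For the 17,607 computed steps of whatever class in which one molecule becomes another, the largest with 26 non-hydrogen atoms, the correction has a median of +0.1 kcal/mol, and four in five lie between -1.6 kcal/mol and +3.1 kcal/mol; for any such step of a class not counted here the rule by the count of molecules lets the electronic reaction energy stand as the estimate; margin 3.0 kcal/mol. +1.5 kcal/mol is the median correction of 192 counted steps of this one class; four in five of them lie from +0.5 kcal/mol to +2.6 kcal/mol; this step's own correction lies inside that range. The class's rule gives a further step's reaction energy in free energy as its electronic reaction energy plus 1.5 kcal/mol, and its margin is 1.1 kcal/mol (how far that range reaches from its median: at least four in five of the counted steps stay within that margin); what the margin covers is the correction's spread, not the error of a reaction energy; 1.1 kcal/mol on a median correction of 1.5 kcal/mol: more than half: what the class adds for a further step is the direction of the correction more than a number. Worked on this step, the rule by the count of molecules keeps -24.8 kcal/mol; the calculation has -23.1 kcal/mol; the two lie 1.7 kcal/mol apart, inside the count's margin of 3.0 kcal/mol. With the class's median instead, -24.8 kcal/mol plus 1.5 kcal/mol makes -23.3 kcal/mol, 0.2 kcal/mol away from the computed -23.1 kcal/mol, inside the class's margin of 1.1 kcal/mol; of the two the class's rule lands nearer.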